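`C=[C:2](C)[CH:8](N)[NH:9][NH2:5]`

Where do C2-H5, C8-C2 and N5-H5 stand among the bonds that have to be made and broken? Read it off the reaction: `C=[C:2](C)[CH:8](N)[NH:9][NH2:5]>>[H]/[N:5]=[NH+:9]/[CH-:8]N.C=[CH:2]C`. Sorted by what happens to the bonds, this step stands with steps that start from one molecule, from a public data set, recomputed at one level, in which likewise a carbon-hydrogen bond forms, a carbon-carbon bond breaks, a hydrogen-nitrogen bond breaks and a nitrogen-nitrogen single bond becomes a double bond. Membership goes by the changing bonds and by which of them share an atom, not by what else the molecule bears; the largest member has 10 non-hydrogen atoms.

What is the starting molecule, `C=[C:2](C)[CH:8](N)[NH:9][NH2:5]`, as drawn? Take C8 as your fixed point: it bears one hydrogen, an amino group, the nitrogen N9 and the carbon C2. C2 is an alkene carbon, with a methylene end joined to it by a double bond and a methyl group as its other substituent. N9 bears one hydrogen and is joined to N5, and N5 closes the chain with two hydrogens, one of which is H5.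

Now, what happens to H5? The N5-H5 bond breaks and the C2-H5 bond forms. The C8-C2 bond breaks as well, in the same step, and the one molecule becomes two. At the saddle point, C2, C8, N9, N5 and H5 form a ring of five atoms.

And what do you have at the end? One product is propene, `C=[CH:2]C`, in which C2 bears the former H5 as its new substituent. The other is `[H]/[N:5]=[NH+:9]/[CH-:8]N`: N9-N5 rises to a double bond, N5 bears one hydrogen, N9 bears a formal positive charge, and C8 bears a formal negative charge.

Both barriers count from the minimum at the reactant end of the path, at B3LYP-D3(BJ)/def2-SVP, with geometries and harmonic frequencies of that level, as an ideal gas at 298.15 K and 1 atm; in this class one molecule passes through the saddle point. From electronic to Gibbs free energy a barrier adds three changes: zero-point energy, thermal enthalpy, and entropy times minus the temperature. This step's barrier goes from 54.6 kcal/mol in electronic energy to 49.5 kcal/mol in free energy: by -5.1 kcal/mol. One molecule keeps its translation and nearly all its rotation: the entropy term alone comes to -0.2 kcal/mol. 51 steps counted for the class: a median correction of -5.5 kcal/mol, four in five between -6.5 kcal/mol and -4.6 kcal/mol; this step's correction lies inside that range. Taking 5.5 kcal/mol off the electronic barrier of each of these steps gave the one in free energy to within 1.0 kcal/mol in at least four cases in five: the margin to keep. Checked on this step itself: 49.1 kcal/mol from the rule, 49.5 kcal/mol from the calculation, a distance of 0.4 kcal/mol, inside the margin. B3LYP-D3(BJ)/def2-SVP puts this step's electronic barrier too low: on the same geometries ωB97M-V/def2-TZVP gives 64.2 kcal/mol.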